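Student: If I take one saddle point to other levels of theory, how far does its barrier differ from level to level?

Tutor: Let's work through one case, beginning with the groups on the left side of this reaction: `C[C:8](=O)[CH:6](C)O[C:4](O)=[O:2]>>C[C:8](=O)[O:2][C:4]1(O)O[CH:6]1C`. On the left, C8 carries a methyl group and a carbonyl oxygen, and it is bonded to C6. C6 carries a hydrogen, a methyl group and the oxygen that links it to C4. C4 carries a hydroxyl group and the doubly bonded O2.

On the right, C8 keeps its methyl group and carbonyl oxygen but is bonded to O2. C6 is bonded directly to C4. The oxygen between C4 and C6 closes a three-membered ring with those two carbons, and C4 still carries its hydroxyl group.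

Reading across, C6-C4 forms, C8-O2 forms, C6-C8 breaks, and C4-O2 drops to a single bond. At the saddle point, the reacting atoms form a ring of four atoms.

The saddle point and the minima on both sides were optimised at B3LYP-D3(BJ)/def2-SVP. Every other level here is a single point on those optimised structures. That leaves two questions. How high is the barrier at the level of the geometry? What do the single points give, and by how much do they shift it?

Take the first question. Unless something else is named, an energy here is an electronic energy at B3LYP-D3(BJ)/def2-SVP in the gas phase, and a barrier is counted from the minimum at the reactant end of the path. The calculation gives an 83.3 kcal/mol barrier in electronic energy above the minimum at the reactant end of the path at B3LYP-D3(BJ)/def2-SVP in the gas phase. For the two ends of the path, it yields a reaction energy in electronic energy between the minima at the two ends of the path at B3LYP-D3(BJ)/def2-SVP in the gas phase that comes to 33.3 kcal/mol.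

Now for the single points, one set after the other. The energies on the optimised structures amount to an 83.4 kcal/mol barrier in electronic energy above the minimum at the reactant end of the path at M06-2X/def2-TZVP//B3LYP-D3(BJ)/def2-SVP in the gas phase. Alongside it stands a reaction energy in electronic energy between the minima at the two ends of the path at M06-2X/def2-TZVP//B3LYP-D3(BJ)/def2-SVP in the gas phase that comes to 28.9 kcal/mol. In electronic energy in the gas phase, the change from B3LYP-D3(BJ)/def2-SVP to M06-2X/def2-TZVP//B3LYP-D3(BJ)/def2-SVP moves the barrier, counted from the minimum at the reactant end of the path, by 0.2 kcal/mol, which counts as about the same.

The second set of single points produces an 83.2 kcal/mol barrier in electronic energy above the minimum at the reactant end of the path at ωB97M-V/def2-TZVP//B3LYP-D3(BJ)/def2-SVP in the gas phase. The computed energies of the two ends give a reaction energy in electronic energy between the minima at the two ends of the path at ωB97M-V/def2-TZVP//B3LYP-D3(BJ)/def2-SVP in the gas phase that comes to 30.6 kcal/mol. In electronic energy in the gas phase, the change from B3LYP-D3(BJ)/def2-SVP to ωB97M-V/def2-TZVP//B3LYP-D3(BJ)/def2-SVP moves the barrier, counted from the minimum at the reactant end of the path, by 0.0 kcal/mol, which counts as about the same.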